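What does the transition state of this step look like, and how high is its barrier: `[CH:7](=[CH2:5])COc1[c:2]c(N/C=N/NC(=O)c2ccc(F)cc2)ccc1C(O)=O>>[c:2]12c(c(ccc1N/C=N/NC(=O)c1ccc(cc1)F)C(O)=O)OC[CH:7][CH2:5]2`?

Begin with the groups around the reacting atoms. C2 is the radical carbon of the benzene ring, and it sits between the ring carbon bearing the nitrogen substituent and the ring carbon bearing the allyl ether oxygen. The next ring carbon beyond that oxygen carries the carboxylic acid group. C5 is the terminal methylene carbon of the allyl group, and C7 is its inner carbon. The bond C5-C2 forms, and C5-C7 drops to a single bond.

In kind, the step is a closure of a six-membered ring by an aryl radical at an allyl group.

From these structures, the forecaster reasoned that an aryl radical is very reactive. It expected the exchange of a weak alkene pi bond for a strong bond to an aryl carbon to release much energy. It reasoned that the transition state should be early, with a long forming bond. The short tether should make the ideal approach angle hard to reach, so the ring should constrain that transition state. The carboxylic acid and nitrogen groups should change the barrier only slightly. Freezing the allyl rotors should add an entropy penalty to the electronic barrier.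

Now look at the two bonds in the calculation. The reactant has a C5-C7 distance of 1.32 Å at the path's start. The saddle point shows C5-C2 measuring 2.29 Å in the transition state and a C5-C7 distance of 1.34 Å in the transition structure. The guess of 2.28 Å for C5-C2 is 0.01 Å shorter than the calculated value.

Next comes the energy, and we need its setting. The zero is the starting minimum, with gas-phase free energy (low modes treated after Grimme, 1 atm and 298 K). A neural network potential named OrbMol v2 yielded both geometries and energies.

How high is the step? The calculation finds a barrier of 12.1 kcal/mol. The blind forecast of 9.5 kcal/mol for the barrier lies 2.6 kcal/mol under the calculated value. One starting conformer underlies the barrier.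

Finally, turn to the product, which has C5-C2 measuring 1.51 Å in the path's last minimum and a C5-C7 distance of 1.49 Å at the end of the path. The balance of the step is a reaction energy of -31.2 kcal/mol from start to end of the path. The potential imitates ωB97M-V with def2-TZVPD.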